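Two bonds have to be made in `C[C:1](C)=[N+:9]=[N-:8].C/[N:5]=[CH:4]/CC(F)(F)F>>C[C:1]1(C)[N:9]=[N:8][N:5](C)[C@H:4]1CC(F)(F)F`: C1-C4 and N8-N5. Each joins one molecule to the other, with C1 and N8 in the diazo compound `C[C:1](C)=[N+:9]=[N-:8]` and C4 and N5 in the imine `C/[N:5]=[CH:4]/CC(F)(F)F`. No bond is drawn as breaking outright. Of the old bonds, C1-N9 drops to a single bond, and C4-N5 drops to a single bond.

In the diazo compound, C1 carries two methyl groups and a double bond to N9. N9 carries the formal positive charge and stands between C1 and N8, and N8 carries the formal negative charge. In the imine, N5 carries a methyl group and a double bond to C4. C4 carries one hydrogen and a methylene group, and that methylene carries the trifluoromethyl group. The drawn product has a ring of five atoms, running C1, N9, N8, N5, C4 and back to C1. In that ring N9 and N8 are joined by a double bond, N5 keeps its methyl group, C1 keeps both of its methyl groups, and C4 is a stereocentre that bears the side chain.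

The step drawn here, read from left to right, is a 1,3-dipolar cycloaddition of a diazo compound to an imine.

Unless something else is named, an energy here is an electronic energy at B3LYP-D3(BJ)/def2-SVP in the gas phase and a barrier is counted from the complex of the two partners. The bond orders are of Wiberg's kind, in the IAO basis.

The atoms to watch are C1 and C4 on one side of the new ring, and N8 and N5 on the other. What separates C1 from C4 and N8 from N5 at a point on the path, and what energy does that point carry? 27% of the way along the stretch of the path in which the bonds change, the electronic energy at B3LYP-D3(BJ)/def2-SVP in the gas phase lies 16.8 kcal/mol above the complex of the two partners; C1-C4 measures 2.34 Å (bond order 0.20), N8-N5 measures 2.35 Å (0.14).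

At the transition state the reacting atoms form a ring of five atoms: C1, C4, N5, N8 and N9. How high does that saddle point stand? The calculation gives a 19.9 kcal/mol barrier at B3LYP-D3(BJ)/def2-SVP in the gas phase, in electronic energy, above the complex of the two partners. Beside it stands a 20.4 kcal/mol barrier at ωB97M-V/def2-TZVP//B3LYP-D3(BJ)/def2-SVP in the gas phase, in electronic energy, above the complex of the two partners.

Where on the stretch does that saddle point lie? The transition state comes at 43% of the stretch of the path in which the bonds change.

What share of their change in bond order have the two new bonds made at the transition state? The two forming bonds have made 36% of their change in bond order at the transition state, on average: by that measure (under 40% early, over 60% late) it is early; where it lies on the way, in per cent of the stretch, is another measure.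

The path has a single stage. The two bonds to read again are C1-C4 and N8-N5. What lengths and bond orders do they reach where the stretch of changing bonds closes? 100% of the way along the stretch of the path in which the bonds change, the electronic energy at B3LYP-D3(BJ)/def2-SVP in the gas phase lies 13.2 kcal/mol below the complex of the two partners; C1-C4 measures 1.59 Å (bond order 0.95), N8-N5 measures 1.45 Å (1.03). From the point at 100% of that stretch the energy has 9.1 kcal/mol yet to fall to the minimum at the product end of the path. The step as drawn has a reaction energy of -22.3 kcal/mol at B3LYP-D3(BJ)/def2-SVP in the gas phase, in electronic energy, between the minima at the two ends of the path.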